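Three bonds are made or broken as drawn in `FC(F)(F)[C:1]#[CH:3].C1CC1O[BH:2]OC1CC1>>FC(F)(F)/[CH:1]=[CH:3]/[B:2](OC1CC1)OC1CC1`: C3-B2 forms, C1-H2 forms and B2-H2 breaks. In the product, the former H2 is bonded to C1, the carbon that carries the trifluoromethyl group, and B2, with its two cyclopropyloxy groups, is bonded to C3, the terminal carbon. C3-C1 is a triple bond on the left and a double bond on the right. The step drawn here, read from left to right, is a hydroboration of an alkyne by a free monomeric borane, boron and hydrogen adding to one side over four centres.

How high is the saddle point between these structures? What becomes of that figure as one kind of energy replaces another? And where does the step end?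

For the discussion that comes next, unless the sentence names something else, read every energy as electronic energy at ωB97M-V/def2-TZVP on geometries from B3LYP-D3(BJ)/def2-SVP in the gas phase and every barrier as measured from the separated molecules. Bare electronic energy is the natural place to start, and here the saddle point stands at a barrier of 33.1 kcal/mol at ωB97M-V/def2-TZVP//B3LYP-D3(BJ)/def2-SVP in the gas phase, in electronic energy, above the separated molecules. Zero-point energy comes in next, and the calculation yields a barrier of 32.9 kcal/mol at ωB97M-V/def2-TZVP//B3LYP-D3(BJ)/def2-SVP in the gas phase, in electronic energy with zero-point energy, above the separated molecules. The following kind of energy is enthalpy, for which the same saddle point has a barrier of 32.6 kcal/mol at ωB97M-V/def2-TZVP//B3LYP-D3(BJ)/def2-SVP in the gas phase, in enthalpy, above the separated molecules.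

Free energy in the harmonic treatment is the next entry, and for this step it comes to a barrier of 45.2 kcal/mol at ωB97M-V/def2-TZVP//B3LYP-D3(BJ)/def2-SVP in the gas phase, in free energy (harmonic, 1 atm), above the separated molecules. Seen as a shift, at B3LYP-D3(BJ)/def2-SVP in the gas phase, free energy (harmonic, 1 atm) in place of electronic energy raises the barrier, counted from the separated molecules, by 12.1 kcal/mol.

The low modes admit a second treatment. The treatment after Grimme gives each vibration an entropy between that of a harmonic oscillator and that of a free rotor, the closer to the rotor the softer the vibration, while zero-point energy and enthalpy stay harmonic. With it, the saddle point stands at a barrier of 46.2 kcal/mol at ωB97M-V/def2-TZVP//B3LYP-D3(BJ)/def2-SVP in the gas phase, in free energy (low modes after Grimme, 1 atm), above the separated molecules.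

The standard state is the remaining choice. Harmonic modes on the molar scale give a barrier of 43.3 kcal/mol at ωB97M-V/def2-TZVP//B3LYP-D3(BJ)/def2-SVP in the gas phase, in free energy (harmonic, 1 M), above the separated molecules. The treatment after Grimme on that same scale gives a barrier of 44.3 kcal/mol at ωB97M-V/def2-TZVP//B3LYP-D3(BJ)/def2-SVP in the gas phase, in free energy (low modes after Grimme, 1 M), above the separated molecules.

The last question concerns the far end of the path, the product with its new C3-B2 bond. The step has a reaction energy of -49.8 kcal/mol at ωB97M-V/def2-TZVP//B3LYP-D3(BJ)/def2-SVP in the gas phase, in electronic energy, between the minima at the two ends of the path. The same minima give a reaction energy of -50.3 kcal/mol at B3LYP-D3(BJ)/def2-SVP in the gas phase, in electronic energy, between the minima at the two ends of the path.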